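The forecaster could see the drawn structures, the bonds that change, the level and the medium; it could see no number from the calculation. The step as drawn is `[H]/N=[C:7](\C[CH:8]=[O:4])[C:2](=O)[OH:3]>>[H]/N=[C:7]1\C[CH:8]1[OH:4].O=[C:2]=[O:3]`.

Reading the drawing from left to right, a carboxyl group stands on C7, the imine carbon, and a methylene links C7 to the aldehyde carbon C8. The carboxyl group leaves as `O=[C:2]=[O:3]`: C2-C7 breaks, O3-H3 breaks and C2-O3 rises to a double bond. H3 moves to the aldehyde oxygen: O4-H3 forms and C8-O4 drops to a single bond. C7-C8 forms, which closes the three-membered ring of `[H]/N=C1\CC1O`.

From these drawings the forecaster reasoned that closing a ring between two atoms held one methylene apart would be hard, since the approach should be poor. It also expected the breaking of a carbon-carbon bond and an oxygen-hydrogen bond in one go to be demanding with no base at hand. The forecaster judged that the imine and the new hydroxyl group would soften this cost only in part. From these costs the forecaster guessed a figure for the barrier. The forecaster reasoned that the energy change would be unfavourable or only mildly favourable once the departing carbon dioxide was counted. It concluded that the transition state should be late. The forecaster pictured C7-C8 as fairly advanced at that point and expected O3-H3 to be strongly stretched, with H3 on its way to O4. It guessed a length for each of these two bonds.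

Now the calculation. Barriers are counted from the minimum at the reactant end of the path; unless something else is named they are given in electronic energy, in the gas phase, at ωB97M-V/def2-TZVP//B3LYP-D3(BJ)/def2-SVP. The step comes with a 13.3 kcal/mol reaction energy in electronic energy between the minima at the two ends of the path at ωB97M-V/def2-TZVP//B3LYP-D3(BJ)/def2-SVP in the gas phase. The climb itself comes out as a barrier of 72.3 kcal/mol in electronic energy above the minimum at the reactant end of the path at ωB97M-V/def2-TZVP//B3LYP-D3(BJ)/def2-SVP in the gas phase. The blind forecast of 48.0 kcal/mol for the barrier in electronic energy above the minimum at the reactant end of the path at ωB97M-V/def2-TZVP//B3LYP-D3(BJ)/def2-SVP in the gas phase came out 24.3 kcal/mol too low.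

Next comes the structure at the top of that climb, where the reacting atoms form a ring of six atoms. The optimised structure has a single imaginary frequency of 912i cm-1. The path runs in one stage. Now the motion over the top. O3-H3 makes up 55% of the stretching of the four forming and breaking bonds in the imaginary mode, and O4-H3 makes up 35% of the stretching of the four forming and breaking bonds in the imaginary mode. C2-C7 makes up 6% of the stretching of the four forming and breaking bonds in the imaginary mode, and C7-C8 makes up 3% of the stretching of the four forming and breaking bonds in the imaginary mode.

For the ring closure the optimised structures have C7-C8 at 1.47 Å at the product end of the path and C7-C8 at 1.95 Å at the transition state. The forecast of 2.05 Å for C7-C8 came out 0.10 Å too long, which counts as a hit. The migrating hydrogen starts with O3-H3 at 0.98 Å at the reactant end of the path and comes to O3-H3 at 1.29 Å at the transition state. The forecast of 1.25 Å for O3-H3 came out 0.04 Å too short, which counts as a hit. On its new oxygen the geometry has O4-H3 at 1.11 Å, against O4-H3 at 0.97 Å at the product end of the path. The carbon-carbon bond that breaks has C2-C7 at 1.53 Å at the reactant end of the path and C2-C7 at 2.21 Å at the transition state.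

Bond orders are Wiberg bond orders in the IAO basis and charges are IAO charges, at B3LYP-D3(BJ)/def2-SVP. How far have the bonds come? The bond order of C7-C8 at the transition state, 0.40, is smaller than that of O4-H3, 0.51. The bond order of C2-C7 at the transition state, 0.34, and that of O3-H3, 0.34, are about the same. The two bonds that change only in order carry a bond order of 1.50 for C2-O3 at the transition state and a bond order of 1.39 for C8-O4. At C7 the path has a charge of 0.11 e on C7 at the reactant end of the path and a charge of 0.02 e on C7 at the transition state. At O4 it has a charge of -0.36 e on O4 at the reactant end of the path and a charge of -0.43 e on O4 at the transition state.

In terms of progress, C7-C8 has covered 41% of the way to its product bond order, and O4-H3 has covered 56% of the way to its product bond order. C2-C7 has covered 63% of the way to its product bond order, and O3-H3 has covered 58% of the way to its product bond order. O3-H3 and O4-H3 are about equally far along at the transition state. On average the four forming and breaking bonds stand at 55% of their change in bond order at the transition state, with a synchronicity of 0.92 at the transition state. On the look of the transition state, the blind forecast that the transition state would be late does not hold: this is a central transition state.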